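How high is the barrier of this step, given that one saddle point can be quoted as several different numbers?

Good question, and the place to begin is the drawing: `C[CH:5]=[N+:7]=[N-:2].CN(C)C(=O)[C:1]#[CH:8]>>CN(C)C(=O)[C:1]1=[CH:8][N:2]=[N:7][C@@H:5]1C`. C5 is the carbon of the diazo group, and it carries a methyl group and one hydrogen. N2 is the terminal nitrogen of that group, and N7 is the nitrogen between N2 and C5. On the alkyne, C1 carries the dimethylamide group, and C8 is the terminal carbon with its hydrogen. As drawn, from left to right, this step is a 1,3-dipolar cycloaddition of a diazo compound to an alkyne. Two bonds form, C5-C1 and N2-C8, and the product is a ring of five atoms with the methyl group and the dimethylamide group on neighbouring ring atoms, C5 and C1.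

Before any number, here is what a forecaster working from the structures alone expected. The forecaster reasoned that C5 would be the nucleophilic end of the dipole and that its methyl group would raise that nucleophilicity. It thought that the amide would pull electron density out of the alkyne and make C8 the natural partner for C5. The forecaster judged the drawn orientation to be the electronically less matched one. It expected weaker frontier-orbital stabilization at the transition state and some cost from the methyl group next to the amide. It expected a barrier above that of the matched orientation, yet one that would still let the partners react readily. For the reaction energy, the forecaster reasoned that two pi bonds would be traded for two new sigma bonds. It expected the ring double bond C1-C8 to stay conjugated with the amide carbonyl. It concluded that the step should run downhill.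

Now to the calculation, with one convention: unless something else is named, barriers are counted from the separated molecules and given in electronic energy, in the gas phase, at ωB97M-V/def2-TZVP//B3LYP-D3(BJ)/def2-SVP. The saddle point in the calculation has a barrier of 9.5 kcal/mol above the separated molecules, in electronic energy at ωB97M-V/def2-TZVP//B3LYP-D3(BJ)/def2-SVP in the gas phase. The blind forecast of 17.0 kcal/mol for the barrier in electronic energy above the separated molecules at ωB97M-V/def2-TZVP//B3LYP-D3(BJ)/def2-SVP in the gas phase lies 7.5 kcal/mol over the calculated value.

From here we go through the other kinds of energy for this one saddle point. With zero-point energy, the step has a barrier of 10.8 kcal/mol above the separated molecules, in electronic energy with zero-point energy at ωB97M-V/def2-TZVP//B3LYP-D3(BJ)/def2-SVP in the gas phase. Enthalpy gives a barrier of 10.2 kcal/mol above the separated molecules, in enthalpy at ωB97M-V/def2-TZVP//B3LYP-D3(BJ)/def2-SVP in the gas phase. Free energy brings the step to a barrier of 23.2 kcal/mol above the separated molecules, in free energy (harmonic, 1 atm) at ωB97M-V/def2-TZVP//B3LYP-D3(BJ)/def2-SVP in the gas phase. A treatment of the low modes leaves a barrier of 23.9 kcal/mol above the separated molecules, in free energy (low modes after Grimme, 1 atm) at ωB97M-V/def2-TZVP//B3LYP-D3(BJ)/def2-SVP in the gas phase. The last choice is the standard state: for a free energy of dissolved molecules, it is the fixed concentration at which every species is counted. On that footing the calculation quotes a barrier of 21.3 kcal/mol above the separated molecules, in free energy (harmonic, 1 M) at ωB97M-V/def2-TZVP//B3LYP-D3(BJ)/def2-SVP in the gas phase. Its counterpart is a barrier of 22.0 kcal/mol above the separated molecules, in free energy (low modes after Grimme, 1 M) at ωB97M-V/def2-TZVP//B3LYP-D3(BJ)/def2-SVP in the gas phase.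

Where does the step lead? The path closes with a reaction energy that comes to -50.1 kcal/mol between the minima at the two ends of the path, in electronic energy at B3LYP-D3(BJ)/def2-SVP in the gas phase. The calculation also gives a reaction energy that comes to -54.4 kcal/mol between the minima at the two ends of the path, in electronic energy at ωB97M-V/def2-TZVP//B3LYP-D3(BJ)/def2-SVP in the gas phase. It further reaches a reaction energy that comes to -60.3 kcal/mol between the separate, relaxed molecules of the two sides, in electronic energy at ωB97M-V/def2-TZVP//B3LYP-D3(BJ)/def2-SVP in the gas phase. The blind forecast of -47.0 kcal/mol for the reaction energy in electronic energy between the separate, relaxed molecules of the two sides at ωB97M-V/def2-TZVP//B3LYP-D3(BJ)/def2-SVP in the gas phase lies 13.3 kcal/mol over the calculated value.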